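`C=C[CH:5]=[C:7]=O.CCO[CH:9]=[CH2:3]`

Which bonds have to be made and broken among C5, C7, C3 and C9 in `C=C[CH:5]=[C:7]=O.CCO[CH:9]=[CH2:3]>>C=C[C@H:5]1[C:7](=O)[CH2:3][C@@H:9]1OCC`?

The step drawn here, read from left to right, is a [2+2] cycloaddition of a ketene with an alkene to a cyclobutanone.

Which bonds are new on the product side? Two: C5-C9 forms, and C7-C3 forms. Each one joins a carbon of one molecule to a carbon of the other.

What are the two molecules on the left? The first, `C=C[CH:5]=[C:7]=O`, is a vinylketene; C5 and C7 are its two ketene carbons, and C7 is the one that carries the oxygen. The second, `CCO[CH:9]=[CH2:3]`, is ethyl vinyl ether, with C9 as the alkene carbon that bears the ethoxy oxygen and C3 as the methylene end.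

What is gone on the product side? No atom leaves and no link between two atoms is cut outright. What is lost is a double bond in each molecule: C5-C7 drops to a single bond, and C3-C9 drops to a single bond.

What does the right-hand side look like? The single molecule `C=C[C@H:5]1[C:7](=O)[CH2:3][C@@H:9]1OCC` holds every atom of both partners, and its ring has four members. C7 is now a ketone carbon and C3 a ring methylene. C5 carries the vinyl group and C9 the ethoxy group, and both of these carbons keep one hydrogen and are drawn with a defined configuration.

The geometries, the harmonic frequencies and the energies all come from one level, B3LYP-D3(BJ)/def2-SVP in the gas phase; in this class two molecules become one; the two reaction energies told here are taken between the separate, relaxed molecules of the two sides, as the product side's energy less the reactant side's. In electronic energy the reaction energy is -20.8 kcal/mol, with zero-point energy -17.5 kcal/mol: this step's correction comes to +3.3 kcal/mol. Joining two molecules into one turns part of their free motion into vibrations; each vibration holds zero-point energy even at absolute zero, and the product side carries more of that energy. Over all 22,029 computed steps in which two molecules become one, whatever their class, none larger than 28 non-hydrogen atoms, around a median of +4.5 kcal/mol, four in five of the corrections lie from +3.4 kcal/mol to +5.6 kcal/mol; so a step of no known class is estimated by its electronic reaction energy plus 4.5 kcal/mol, with 1.1 kcal/mol as the margin. That count is mostly of cycloadditions, though, and a whole class of any kind can lie outside its margin. For the 85 steps counted in this class alone the correction has a median of +4.1 kcal/mol and spans +3.5 kcal/mol to +5.0 kcal/mol in four cases of five; this step lies under that range. On a further step of the class the estimate of the reaction energy with zero-point energy is its electronic reaction energy plus 4.1 kcal/mol, give or take 0.9 kcal/mol (how far that range reaches from its median); the margins told here describe the correction's spread, not the reaction energy's accuracy. Here the rule by the count of molecules yields -16.3 kcal/mol and the calculation -17.5 kcal/mol: a gap of 1.2 kcal/mol, outside that rule's margin of 1.1 kcal/mol. Worked with the class's median, -20.8 kcal/mol plus 4.1 kcal/mol comes to -16.7 kcal/mol, 0.8 kcal/mol from the computed -17.5 kcal/mol, inside the class's margin of 0.9 kcal/mol; here the class's rule comes nearer; since the class's margin is the longer side of the class's range, a step beyond the end nearer the median can still lie inside that margin.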